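`Cl[C:1]#[N+:6][O-:8].CCS(=O)(=O)[C:4]#[N:9]`

Five atoms make up the ring in which the bonds change: C1, N6 and O8 from one molecule, C4 and N9 from the other. Here is the reaction as drawn, with those atoms labelled: `Cl[C:1]#[N+:6][O-:8].CCS(=O)(=O)[C:4]#[N:9]>>CCS(=O)(=O)[c:4]1[o:8][n:6][c:1](Cl)[n:9]1`. As drawn, from left to right, this step is a 1,3-dipolar cycloaddition of a nitrile oxide to a nitrile.

Take the structures one at a time, the way you would check a scheme before ordering reagents. In `[O-:8][N+:6]#[C:1]Cl` a chlorine sits on C1, C1 is triple-bonded to N6, and N6 carries the oxygen O8. N6 has the formal positive charge and O8 the formal negative charge. In `CCS(=O)(=O)[C:4]#[N:9]` an ethyl group sits on a sulfonyl sulfur, and that sulfur holds C4 of the cyano group, with N9 at the other end of the triple bond. In `CCS(=O)(=O)[c:4]1[n:9][c:1](Cl)[n:6][o:8]1` the chlorine is still on C1 and the sulfonyl group is still on C4. N9 is now bonded to C1, and O8 is now bonded to C4, so two bonds form: C1-N9 and O8-C4. C1-N6 and N9-C4 are triple bonds on the left of the drawing and ring bonds on the right. N6-O8 is drawn as a single bond on both sides.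

Now for the path. For everything that comes next, the level is B3LYP-D3(BJ)/def2-SVP in the gas phase and the energies are given in electronic energy, unless something else is named; a barrier is counted from the complex of the two partners. Bond orders are Wiberg bond orders in the IAO basis.

Two pairs of atoms are the ones to watch, C1 with N9 and O8 with C4. In the calculation, at 25% of the stretch of the path in which the bonds change the electronic energy at B3LYP-D3(BJ)/def2-SVP in the gas phase is 11.2 kcal/mol above the complex of the two partners, with C1-N9 at 2.15 Å (bond order 0.22), O8-C4 at 2.28 Å (0.18).

Where does the transition state lie on this stretch? The transition state comes at 29% of the stretch of the path in which the bonds change.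

How high is it? The calculation puts the climb at an 11.3 kcal/mol barrier in electronic energy above the complex of the two partners at B3LYP-D3(BJ)/def2-SVP in the gas phase, with a 14.0 kcal/mol barrier in electronic energy above the complex of the two partners at ωB97M-V/def2-TZVP//B3LYP-D3(BJ)/def2-SVP in the gas phase beside it.

How far have the bond changes come at that point? Judged by how far the bond changes have come at the transition state, 20% on average (under 40% early, over 60% late), the transition state is early; the per cent of the stretch says where it lies on the way, which is another measure. The path has a single stage.

How do C1-N9 and O8-C4 stand beyond the transition state? At 99% of the stretch of the path in which the bonds change the electronic energy at B3LYP-D3(BJ)/def2-SVP in the gas phase is 45.4 kcal/mol below the complex of the two partners, with C1-N9 at 1.40 Å (bond order 1.18), O8-C4 at 1.44 Å (1.06). At 99% of that stretch the path is not yet at its end: the energy there lies 10.2 kcal/mol above the minimum at the product end of the path. In the calculation the step has a -55.6 kcal/mol reaction energy in electronic energy between the minima at the two ends of the path at B3LYP-D3(BJ)/def2-SVP in the gas phase.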